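The reactant `C[C:6](=[CH:8]/N)/[C:2](N)=[CH:4]/O` is a four-carbon chain running from C8 through C6 and C2 to C4. C8 carries an amino group and a hydrogen, C6 a methyl group, C2 a second amino group, and C4 a hydroxyl group and a hydrogen. In the product `C[C:6]1=[C:2](N)[CH:4](O)[CH:8]1N` the two chain ends are joined, so a ring of four carbon atoms results. C4-C8 forms as the only new bond, and no bond breaks. C2-C4 drops to a single bond, C6-C8 drops to a single bond, and C2-C6 rises to a double bond inside the ring. The four reacting atoms also make up the ring of the transition state.

From the structures alone, the forecaster reasoned that a single bond made in one pericyclic motion should pass over one saddle point, so that the path would run smoothly and hold no intermediate. The forecaster judged that the closure would cost energy, since a small ring would replace an extended conjugated chain. It reasoned that such a step should have its transition state far along, with the ring close to made. For the barrier, the forecaster weighed the expected difficulty of closing a four-membered ring against the help it expected from the lone-pair groups. It thought that this help would stay limited, because both chain ends bear such a group and no pairing of opposite character would polarize the new bond. The forecaster also expected a cost from turning the amino and hydroxyl groups out of conjugation as C4 and C8 pyramidalize.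

Two conventions are needed for following the path: energies are given in electronic energy at B3LYP-D3(BJ)/def2-SVP in the gas phase, unless something else is named, and a barrier is counted from the minimum at the reactant end of the path, and by bond order is meant the Wiberg bond order in the IAO basis. The quantity to watch is the distance between the two chain ends. In the calculation, 26% into the stretch of the path in which the bonds change, the electronic energy at B3LYP-D3(BJ)/def2-SVP in the gas phase stands at 26.1 kcal/mol above the minimum at the reactant end of the path; C4-C8 is 2.57 Å long (bond order 0.14). Next comes the question of where the top of the path stands: the transition state lies at 57% of the stretch of the path in which the bonds change. On its position, the blind forecast that the transition state would be late does not hold: judged by how far the bond changes have come, the transition state is central. The climb itself comes out in the calculation as a barrier of 39.2 kcal/mol in electronic energy above the minimum at the reactant end of the path at B3LYP-D3(BJ)/def2-SVP in the gas phase. A second level on the same geometry gives a barrier of 41.0 kcal/mol in electronic energy above the minimum at the reactant end of the path at ωB97M-V/def2-TZVP//B3LYP-D3(BJ)/def2-SVP in the gas phase. On the height, the blind forecast of 37.0 kcal/mol for the barrier in electronic energy above the minimum at the reactant end of the path at B3LYP-D3(BJ)/def2-SVP in the gas phase came out 2.2 kcal/mol too low. Beyond the top, the same contact is worth looking at once again near the product end, where the calculation shows that 99% into the stretch of the path in which the bonds change, the electronic energy at B3LYP-D3(BJ)/def2-SVP in the gas phase stands at 21.0 kcal/mol above the minimum at the reactant end of the path; C4-C8 is 1.69 Å long (bond order 0.86). As for the shape of the whole path, the blind forecast that the path would run in one stage holds: the path runs in one stage.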